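`COC(=O)Oc1cccc([C:8]#[N+:6][S-:2])c1.Cl[C:4]#[CH:5]>>COC(=O)Oc1cccc(-[c:8]2[n:6][s:2][c:4](Cl)[cH:5]2)c1`

`COCc1cccc([C:8]#[N+:6][S-:2])c1.Cl[C:4]#[CH:5]>>COCc1cccc(-[c:8]2[n:6][s:2][c:4](Cl)[cH:5]2)c1`

Read from left to right, both reactions drawn here are of one class: each is a 1,3-dipolar cycloaddition of a nitrile sulfide to an alkyne.

The two structures differ in one group: the methoxycarbonyloxy member carries a methoxycarbonyloxy group on its benzene ring at the position where the methoxymethyl member carries a methoxymethyl group. In the methoxycarbonyloxy member, the ring carbon is bonded to an oxygen atom, and that oxygen to a carbonyl carbon bearing a methoxy group; in the methoxymethyl member, the ring carbon is bonded to a methylene carbon bearing a methoxy group.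

Each member is an aryl nitrile sulfide. The benzene ring is bonded to C8, C8 is triply bonded to N6, which carries the formal positive charge, and N6 is bonded to S2, which carries the formal negative charge. The partner in both reactions is chloroethyne, with chlorine on C4 and hydrogen on C5. Two bonds form in each reaction, C8-C5 and S2-C4, and none is drawn as breaking.

The changed group stands meta to the ring carbon that carries C8. It lies on the benzene ring, further off than any atom that acquires a bond and any atom next to one.

Each product is a five-membered isothiazole ring joined to a benzene ring. In this new ring, S2 is bonded to N6 and C4, C8 carries the benzene ring, C4 carries the chlorine and C5 carries the hydrogen. The changed group stands intact in the product, at its meta position.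

No lower barrier is named where the two lie within 1.0 kcal/mol; the kind of energy and the medium stay the same throughout: electronic energy, in the gas phase; each structure is the one optimised at B3LYP-D3(BJ)/def2-SVP, whatever the level of its energy; the two barriers have one kind of zero: the separated molecules.

The methoxycarbonyloxy member comes to a barrier of 7.4 kcal/mol at B3LYP-D3(BJ)/def2-SVP, the methoxymethyl member to one of 8.5 kcal/mol; between the two lies a gap of 1.1 kcal/mol, the methoxycarbonyloxy member being the lower.

At ωB97M-V/def2-TZVP the barrier is 11.2 kcal/mol for the methoxycarbonyloxy member and 12.3 kcal/mol for the methoxymethyl member; the methoxycarbonyloxy member's is the lower by 1.1 kcal/mol.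

Set against B3LYP-D3(BJ)/def2-SVP, ωB97M-V/def2-TZVP moves the methoxycarbonyloxy member's barrier by +3.8 kcal/mol and the methoxymethyl member's by +3.8 kcal/mol; the gap, the methoxymethyl member's barrier less the methoxycarbonyloxy member's, stays at +1.1 kcal/mol: no move, to the tenth.

Across 312 counted pairs of 247 reactions in this class, the same change of level moves a barrier by 3.8 kcal/mol in the median and a pair's gap by 0.3 kcal/mol, sizes without sign; eight of ten gaps move by 0.7 kcal/mol or less; where the gap is called at B3LYP-D3(BJ)/def2-SVP, in 99 pairs, the order holds at ωB97M-V/def2-TZVP in 84, turns in none and is too close to call in 15; the count holds this pair too.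

If a further pair of this class is in question, the estimate of the gap at ωB97M-V/def2-TZVP is the gap at B3LYP-D3(BJ)/def2-SVP, to within 0.7 kcal/mol in eight cases of ten; a single barrier is another matter: its median move, 3.8 kcal/mol, is at least twice the gap's, 0.3 kcal/mol; what is counted is how the change of level carries through a pair, not the error of either level.

With 0.0 kcal/mol, the move of this pair's gap lies within the 0.7 kcal/mol that eight of ten keep; the order of the two holds, with the methoxycarbonyloxy member the lower at B3LYP-D3(BJ)/def2-SVP as at ωB97M-V/def2-TZVP.

How often such an estimate holds was counted on some computed cases of the class; for further cases it may hold less often.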